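Question: for the step `CO[C:6]1=[CH:8][O:4][C:7]1(C)C>>CO[C:6]([CH:8]=[O:4])=[C:7](C)C`, which bonds change, where does the transition state lie and how high is the barrier?

Answer: The bond to be broken is O4-C7, and the drawing has none to be made between atoms unconnected in the reactant. The labels mark C6, C7, C8 and O4. Throughout, the bond orders are of Wiberg's kind, in the IAO basis. The two drawings also differ in bond order: O4-C8 rises to a double bond, C6-C7 rises to a double bond, and C8-C6 drops to a single bond.

As drawn, from left to right, this step is a four-electron ring opening of a 2H-oxete.

Start from the reactant `CO[C:6]1=[CH:8][O:4][C:7]1(C)C`. Its ring has four atoms, in the sequence C6, C8, O4, C7, with the ring's double bond between C6 and C8. C6 carries the methoxy group, C7 carries two methyl groups, and C8 carries one hydrogen. O4 is joined to C8 and C7 in the reactant and to C8 alone in the product `CO[C:6]([CH:8]=[O:4])=[C:7](C)C`. The ring is gone there: an open chain runs from O4 through C8 and C6 to C7. C7 has lost its link to oxygen and stays bonded to C6 and to both methyl carbons. C6 still holds the methoxy group.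

For the energies, unless something else is named, an energy here is an electronic energy at B3LYP-D3(BJ)/def2-SVP in the gas phase, and a barrier is counted from the minimum at the reactant end of the path. The bond to watch on the climb is O4-C7, the one drawn to break. At 5% of the stretch of the path in which the bonds change the electronic energy at B3LYP-D3(BJ)/def2-SVP in the gas phase is 13.4 kcal/mol above the minimum at the reactant end of the path, with O4-C7 at 1.64 Å (bond order 0.82).

At which point of the stretch is O4-C7 at half of its change? O4-C7 reaches half of its change at 46% of the stretch of the path in which the bonds change.

Where does the transition state lie? The transition state lies at 47% of that stretch.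

How high is the barrier? The climb comes out as a 27.3 kcal/mol barrier in electronic energy above the minimum at the reactant end of the path at B3LYP-D3(BJ)/def2-SVP in the gas phase. Beside it stands a 31.7 kcal/mol barrier in electronic energy above the minimum at the reactant end of the path at ωB97M-V/def2-TZVP//B3LYP-D3(BJ)/def2-SVP in the gas phase.

What kind of transition state is this: early, central or late? Judged by how far the bond change has come at the transition state, 52% (under 40% early, over 60% late), the transition state is central; the per cent of the stretch says where it lies on the way, which is another measure. The path has a single stage.

The bond to look at beyond the transition state is again O4-C7. At 73% of the stretch of the path in which the bonds change the electronic energy at B3LYP-D3(BJ)/def2-SVP in the gas phase is 20.4 kcal/mol above the minimum at the reactant end of the path, with O4-C7 at 2.31 Å (bond order 0.19). The point at 73% of that stretch is not the path's end: its energy stands 46.6 kcal/mol above the minimum at the product end of the path. The calculation gives a -26.2 kcal/mol reaction energy in electronic energy between the minima at the two ends of the path at B3LYP-D3(BJ)/def2-SVP in the gas phase.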